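The question is this: at the saddle point of the ring opening drawn here, what share of its change has the breaking bond made, and where does that place the step within its class and beside other classes?

As drawn in `COc1ccc([C:2]2=[CH:4][O:5][C@@H:3]2C)cc1>>COc1ccc(/[C:2]([CH:4]=[O:5])=[CH:3]\C)cc1`, a phenyl ring with a methoxy group para to its point of attachment sits on C2, a methyl group and one hydrogen sit on C3, and one hydrogen sits on C4, while O5 carries no substituent. The reactant holds a four-membered ring of three carbons and one oxygen. Going round it, the atoms run C2, C4, O5, C3 and back to C2. C2 and C4 are joined by the double bond of the ring, so C2 is an alkene carbon bearing the aryl group and C4 is an alkene carbon bonded to the ring oxygen. O5 links C4 to C3. C3 is the saturated ring carbon and the one stereocentre of the molecule, and it stands next to the aryl-bearing C2. The methoxy group stands on the aryl ring, away from the reacting atoms, and the aryl ring is attached directly to C2. The product is an open-chain aldehyde: C4 keeps its hydrogen and is doubly bonded to O5, C2 bears the aryl group and the aldehyde carbon, and C2 is doubly bonded to C3, which still carries the methyl group and its hydrogen.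

The step drawn here, read from left to right, is a four-electron ring opening of a 2H-oxete.

Comparing the two structures atom by atom gives the account of the step. One bond breaks: O5-C3 is lost, and that opens the ring. The other three bonds that change are present in the reactant and change their order. O5-C4 rises to a double bond, which makes C4 the aldehyde carbon. C2-C3 rises to a double bond, which places the alkene between the aryl-bearing carbon and the methyl-bearing carbon. C4-C2 drops to a single bond, which leaves the aldehyde carbon attached to C2 as a substituent. The aryl group, the methyl group and the hydrogens stay on the atoms that carry them in the reactant. C3 ceases to be a stereocentre, and the new alkene has the geometry drawn in the product.

Energies are electronic, at B3LYP-D3(BJ)/def2-SVP in the gas phase, counted from the minimum at the reactant end of the path; how far a bond has come means the share made of its change in Wiberg bond order between the path's two ends. 23.7 kcal/mol up to the saddle point, -23.4 kcal/mol from end to end of the path. The saddle point has O5-C3 at 1.98 Å (bond order 0.52). At the saddle point the breaking bond has come 46% of its way; its class, 209 steps computed alike, has a median of 48%, with eight of ten from 45% to 57%: this step lies at the lower edge of that span, within a point of its end. Up to a reaction energy of -27.6 kcal/mol, their median, these steps make up the more downhill half, with saddle points at a median of 48%; the other half at 50%: 2 points apart, the more downhill half the less far along, but step by step the tie is weak (a correlation of +0.23 between reaction energy and progress; under +0.50): in this class the two halves do not part clearly; this step is of the less downhill half. Its class beside two others computed alike, in the order of their median reaction energies; each gives that median and the median of how far the bonds have come at the saddle points: 120 steps of the kind an epoxidation of an alkene by a peracid (the Prilezhaev reaction): -52.6 kcal/mol, 28%; this step's own class, 209 steps: -27.6 kcal/mol, 48%; 67 steps of the kind a [1,7]-sigmatropic hydrogen shift: -3.7 kcal/mol, 49%. Eight of ten or more of the steps of this step's class keep within 9 points of its median; allow for as much on a next step of the class.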